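Six atoms make up the ring in which the bonds change in `CC[c:2]1o[cH:3][cH:8][cH:1]1.COC(OC)[CH:6]=[O:4]>>CC[C@:2]12O[C@H:3]([CH:8]=[CH:1]1)[C@H:6](C(OC)OC)[O:4]2`: C2, C1, C8 and C3 of the furan, C6 and O4 of the aldehyde. C3-C6 forms and C2-O4 forms. C6-O4 drops to a single bond, C3-C8 and C1-C2 drop to single bonds, and C8-C1 rises to a double bond. Reading the drawing the way I read any scheme, the aldehyde carbon goes onto C3 and the aldehyde oxygen goes onto C2.

Now the one thing that was changed. The furan `CC[c:2]1[cH:1][cH:8][cH:3]o1` has an ethyl group on C2, and the furan `Clc1ccco1` has a chlorine there. The partner is `COC(C=O)OC` in both. That puts the group directly on a reacting atom, the carbon at one end of a new bond.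

A few things are open. What does the swap do to the barrier? Which new bond has come further at the transition state of each member? What charge sits on C2 there, and where does each step end?

Start with the barrier. Here the level is ωB97M-V/def2-TZVP//B3LYP-D3(BJ)/def2-SVP in the gas phase, energies are told in electronic energy and a barrier is measured from the separated molecules, save where something else is named. In this pair, from the ethyl member to the chloro member the barrier in electronic energy above the separated molecules at ωB97M-V/def2-TZVP//B3LYP-D3(BJ)/def2-SVP in the gas phase goes up by 2.3 kcal/mol, from 17.3 kcal/mol to 19.6 kcal/mol.

Next I look at each member's transition state. Bond orders are Wiberg bond orders in the IAO basis and charges are IAO charges, at B3LYP-D3(BJ)/def2-SVP. The group stands on C2. The bond to ask about is C2-O4, set against C3-C6, the other new bond. At the transition state of the ethyl member, C3-C6 is further along than C2-O4. Then the second member: C3-C6 is further along than C2-O4 at the transition state of the chloro member. Set side by side, the two members are about the same in the share of its change in bond order that C3-C6 has made, the share of its change in bond order that C2-O4 has made, the charge on C3, the charge on C6 and the charge on O4, all at the transition state. On the question of where the saddle point stands on the path, the transition state is central in both members.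

That leaves C2 itself, the carbon carrying the group. The charge on C2 at the transition state of the ethyl member, 0.32 e, is more positive than that at the transition state of the chloro member, 0.27 e.

Where does each step end, once both new bonds are in place? The reaction energy in electronic energy between the separate, relaxed molecules of the two sides at ωB97M-V/def2-TZVP//B3LYP-D3(BJ)/def2-SVP in the gas phase for the ethyl member, -4.6 kcal/mol, and that for the chloro member, -4.7 kcal/mol, are about the same.

Last, the two barriers again: the barrier in electronic energy above the separated molecules at B3LYP-D3(BJ)/def2-SVP in the gas phase for the ethyl member, 16.0 kcal/mol, is lower than that for the chloro member, 18.0 kcal/mol.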